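`Fc1c(F)c(F)c([C:7]([CH:8]=[C:5]=[O:1])=[O:10])c(F)c1F.CO[C:6]#[CH:4]>>CO[c:6]1[o:10][c:7](-c2c(F)c(F)c(F)c(F)c2F)[cH:8][c:5](=[O:1])[cH:4]1`

`COc1ccc([C:7](=[O:10])[CH:8]=[C:5]=[O:1])cc1.CO[C:6]#[CH:4]>>COc1ccc(-[c:7]2[o:10][c:6](OC)[cH:4][c:5](=[O:1])[cH:8]2)cc1`

Taken from left to right as drawn, the one reaction is a [4+2] cycloaddition of an alpha-oxoketene with an alkyne to a 4H-pyran-4-one and so is the other.

The pentafluorophenyl member and the 4-methoxyphenyl member share one alkyne on the left-hand side: C6 and C4 are joined by a triple bond, C6 carries a methoxy group and C4 a hydrogen. The partner of this alkyne in each member is an alpha-oxoketene. In it the ketone carbon C7 carries O10 and is joined to C8; C8 bears a hydrogen and is doubly bonded to the ketene carbon C5, which is doubly bonded to O1. The right-hand side of each member is one molecule with a six-membered ring. That ring runs through O10, C7, C8, C5, C4 and C6 and closes back at O10, and C5 carries O1 as a carbonyl oxygen. Two bonds are new on the right-hand side, O10-C6 and C5-C4, and no two atoms bonded on the left-hand side are parted. C7-C8 rises to a double bond, O10-C7 and C8-C5 each drop to a single bond, and C6-C4 passes from a triple to a double bond. The one group that is changed is the aryl group on C7: pentafluorophenyl in the pentafluorophenyl member, 4-methoxyphenyl in the 4-methoxyphenyl member. On both sides it sits directly on C7, an atom whose bonds change; C7 is bonded to O10, one end of the new O10-C6 bond.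

Which member has the lower, that is the more negative, reaction energy is said only for differences above 1.0 kcal/mol; only the medium changes; the reaction energies stay electronic and at B3LYP-D3(BJ)/def2-SVP; the four numbers rest on the structures optimised in the gas phase; right-hand side less left-hand side, taken between the separate, relaxed molecules of the two sides: that is either member's reaction energy.

The pentafluorophenyl member's reaction energy in the gas phase amounts to -75.9 kcal/mol, the 4-methoxyphenyl member's to -73.9 kcal/mol; the two differ by 2.0 kcal/mol, with the pentafluorophenyl member the lower.

For the reaction energy in a conductor-like polarizable continuum model of acetonitrile the calculation returns -75.6 kcal/mol for the pentafluorophenyl member and -73.7 kcal/mol for the 4-methoxyphenyl member; the pentafluorophenyl member's reaction energy is the lower of the two, by 1.9 kcal/mol.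

Run the 4-methoxyphenyl member's reaction forwards and the pentafluorophenyl member's backwards, on paper: the energy of that exchange is the 4-methoxyphenyl member's reaction energy less the pentafluorophenyl member's.

Between the gas phase and the conductor-like model of acetonitrile the shifts in reaction energy are +0.3 kcal/mol for the pentafluorophenyl member, +0.2 kcal/mol for the 4-methoxyphenyl member; the difference reads +2.0 kcal/mol in the gas phase and +1.9 kcal/mol in the conductor-like model of acetonitrile and so changes by 0.1 kcal/mol.

For this class the count runs over 333 pairs, which draw on 229 reactions: this change of medium shifts a reaction energy by 0.9 kcal/mol and the difference within a pair by 0.4 kcal/mol, median sizes; in eight pairs out of ten the difference changes by at most 1.1 kcal/mol; of 217 pairs with a lower member in the gas phase, that member is still the lower in the conductor-like model of acetonitrile in 196, the other one in 1, and the call is too close in 20; this pair is part of that count.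

If the pair is a new one of this class, carry the difference in the gas phase over unchanged; eight times out of ten the difference in the conductor-like model of acetonitrile lies within 1.1 kcal/mol of that; in 196 of the 217 ranked pairs the lower member stays the same; single reaction energies are shifted at least twice as much, 0.9 kcal/mol against 0.4 kcal/mol in the median; what is measured is the change of medium, not the error of the continuum model.

In this pair the difference changes by 0.1 kcal/mol, within the rule's 1.1 kcal/mol; the ranking is the same both times: the pentafluorophenyl member lies lower in the gas phase and in the conductor-like model of acetonitrile.

How often such an estimate holds was counted on some computed cases of the class; for further cases it may hold less often.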